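On seeing `COC(=O)Oc1cn[c:1]([N:8]=[N+:2]=[N-:6])[n:3]c1>>COC(=O)Oc1cn[c:1]2[n:8][n:2][n:6][n:3]2c1`, the forecaster reasoned that the five atoms N3, C1, N8, N2 and N6 would act as one chain carrying six electrons. The step drawn here, read from left to right, is an azide-tetrazole ring closure. The drawn product carries a five-membered ring fused to the six-membered ring of the reactant. The carbonate group is attached through oxygen to that six-membered ring, and none of its bonds stands among those that change. The new bond in the product is N3-N6, and the azide chain on C1 supplies its N6 end.

The forecaster expected the azide to bend considerably on the way to the saddle point. It reasoned that the lone pair on N3 would be donated into the terminal nitrogen N6 while the new ring was only partly developed. The forecaster judged that the electron-poor pyrimidine would make N3 a modest donor. It thought that the carbonate oxygen would be mildly withdrawing by induction and would deplete N3 slightly. That depletion was expected to raise the barrier a little against the unsubstituted parent. The forecaster also assumed that the lowest reactant conformer would have the azide turned away from N3 and would have to rotate into the closing geometry. That rotation was expected to count toward the barrier as well.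

For the geometry, the forecaster pictured N3 and N6 starting from a nonbonded separation. It reasoned that the forming bond would stand roughly midway to its length in the finished ring at the saddle point. The azide should be already bent there, and the new ring should be still incomplete. The forecaster concluded that the transition state would be central.

Energies come next, and energies are given in electronic energy at ωB97M-V/def2-TZVP//B3LYP-D3(BJ)/def2-SVP in the gas phase, unless something else is named, and a barrier is counted from the reactant at its lowest located minimum. Across the methods applied to the same structures, the barrier in electronic energy above the reactant at its lowest located minimum in the gas phase, always with the saddle point and the minima on both sides as optimised at B3LYP-D3(BJ)/def2-SVP, comes to 25.1 kcal/mol at B3LYP-D3(BJ)/def2-SVP, 25.3 kcal/mol at B3LYP-D3(BJ)/def2-TZVP, 27.4 kcal/mol at M06-2X/6-311+G(d,p), 25.9 kcal/mol at ωB97X-D/6-311+G(d,p) and 24.9 kcal/mol at ωB97M-V/def2-TZVP. The blind forecast of 24.0 kcal/mol for the barrier in electronic energy above the reactant at its lowest located minimum at ωB97M-V/def2-TZVP//B3LYP-D3(BJ)/def2-SVP in the gas phase came out 0.9 kcal/mol too low, which counts as a hit. For the step as a whole, the calculation adds a reaction energy in electronic energy between the separate, relaxed molecules of the two sides at ωB97M-V/def2-TZVP//B3LYP-D3(BJ)/def2-SVP in the gas phase that comes to 1.4 kcal/mol.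

How far does a continuum medium move the barrier? For the polar solvent, going from the gas phase to the SMD (solvation model based on density) continuum model of acetonitrile at B3LYP-D3(BJ)/def2-SVP, in electronic energy, lowers the barrier, counted from the reactant at its lowest located minimum, by 2.0 kcal/mol. For the second solvent, going from the gas phase to the SMD (solvation model based on density) continuum model of toluene at B3LYP-D3(BJ)/def2-SVP, in electronic energy, lowers the barrier, counted from the reactant at its lowest located minimum, by 1.2 kcal/mol.

The shape of the closure is the next question, and the path runs in one stage. The finished ring shows N3-N6 measuring 1.35 Å at the product end of the path. The optimised saddle point shows N3-N6 measuring 1.94 Å at the transition state. The forecast of 2.05 Å for N3-N6 came out 0.11 Å too long, which counts as a hit.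

A look at the electrons needs its conventions: bond orders are Wiberg bond orders in the IAO basis and charges are IAO charges, at B3LYP-D3(BJ)/def2-SVP. For the ring nitrogen, the calculation has N3 with a charge of -0.32 e at the reactant end of the path and N3 with a charge of -0.19 e at the transition state. For the azide terminus, it has N6 with a charge of -0.12 e at the reactant end of the path and N6 with a charge of -0.06 e at the transition state. Across the three bonds that change, the optimised structure has N3-N6 with a bond order of 0.48, C1-N8 with a bond order of 1.21 and N2-N6 with a bond order of 2.07. N3-N6 has covered 39% of the way to its product bond order. On the position of the saddle point along the path, the blind forecast that the transition state would be central does not hold: the saddle point is early.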